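Nitrous oxide, `[N-:1]=[N+:3]=[O:5]`, has N3 in the middle, between N1 and O5. Its partner `C1CC([C:8]2=[CH:9]CCCC2)C1` is a six-membered ring whose double bond joins C8, which carries a cyclobutyl group, to C9, which carries a hydrogen. The reaction as drawn is `[N-:1]=[N+:3]=[O:5].C1CC([C:8]2=[CH:9]CCCC2)C1>>C1CC([C@@:8]23CCCC[C@@H:9]2[N:1]=[N:3][O:5]3)C1`. The step drawn here, read from left to right, is a 1,3-dipolar cycloaddition of nitrous oxide to an alkene. O5-C8 and N1-C9 form as new bonds, and a ring of five atoms closes through C8, C9, N1, N3 and O5. O5-N3 and C8-C9 each drop to a single bond.

The forecaster thought that nitrous oxide would be a poor partner for an alkene. Its stable, weakly polarizable structure should leave a large gap between its frontier orbitals and those of a plain alkene. Both partners should have to distort considerably before bonding is established. The forecaster reasoned that the three alkyl substituents should help the alkene donate into the dipole. The cyclobutyl group on C8 and the ring fusion should still raise the barrier relative to a simple terminal alkene. For the overall energy, the forecaster reasoned that trading two pi bonds for two sigma bonds would release energy. The weak nitrogen-oxygen single bond of the five-membered product and the lost stabilisation of the linear dipole should offset much of that gain.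

For the energies that follow, here the level is ωB97M-V/def2-TZVP//B3LYP-D3(BJ)/def2-SVP in the gas phase, energies are told in electronic energy and a barrier is measured from the separated molecules, save where something else is named. The calculation gives a 28.5 kcal/mol barrier at ωB97M-V/def2-TZVP//B3LYP-D3(BJ)/def2-SVP in the gas phase, in electronic energy, above the separated molecules. On the height of this saddle point, the blind forecast of 31.0 kcal/mol for the barrier in electronic energy above the separated molecules at ωB97M-V/def2-TZVP//B3LYP-D3(BJ)/def2-SVP in the gas phase was 2.5 kcal/mol too high.

Zero-point energy comes next, with a 29.4 kcal/mol barrier at ωB97M-V/def2-TZVP//B3LYP-D3(BJ)/def2-SVP in the gas phase, in electronic energy with zero-point energy, above the separated molecules. The barrier, counted from the separated molecules, moves by 0.9 kcal/mol when electronic energy with zero-point energy takes the place of electronic energy at B3LYP-D3(BJ)/def2-SVP in the gas phase: the two values count as about the same. The enthalpy of activation is the difference in enthalpy between the saddle point and the separated reactants. The same saddle point then shows a 28.7 kcal/mol barrier at ωB97M-V/def2-TZVP//B3LYP-D3(BJ)/def2-SVP in the gas phase, in enthalpy, above the separated molecules. The barrier, counted from the separated molecules, moves by 0.2 kcal/mol when enthalpy takes the place of electronic energy at B3LYP-D3(BJ)/def2-SVP in the gas phase: the two values count as about the same.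

Free energy is the following step in the sequence, with a 40.4 kcal/mol barrier at ωB97M-V/def2-TZVP//B3LYP-D3(BJ)/def2-SVP in the gas phase, in free energy (harmonic, 1 atm), above the separated molecules. The barrier, counted from the separated molecules, rises by 11.9 kcal/mol when free energy (harmonic, 1 atm) takes the place of electronic energy at B3LYP-D3(BJ)/def2-SVP in the gas phase. The treatment of the low modes leads to a 40.8 kcal/mol barrier at ωB97M-V/def2-TZVP//B3LYP-D3(BJ)/def2-SVP in the gas phase, in free energy (low modes after Grimme, 1 atm), above the separated molecules. The standard state comes last, and the harmonic treatment there has a 38.5 kcal/mol barrier at ωB97M-V/def2-TZVP//B3LYP-D3(BJ)/def2-SVP in the gas phase, in free energy (harmonic, 1 M), above the separated molecules. With both choices made, the saddle point stands at a 38.9 kcal/mol barrier at ωB97M-V/def2-TZVP//B3LYP-D3(BJ)/def2-SVP in the gas phase, in free energy (low modes after Grimme, 1 M), above the separated molecules.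

The structures can also be taken to other levels: one set of structures, the saddle point and the minima on both sides as optimised at B3LYP-D3(BJ)/def2-SVP, gives a barrier in electronic energy above the separated molecules in the gas phase of 22.8 kcal/mol at B3LYP-D3(BJ)/def2-SVP, 27.7 kcal/mol at B3LYP/6-31G(d), 23.9 kcal/mol at PBE0-D3(BJ)/def2-SVP and 28.5 kcal/mol at ωB97M-V/def2-TZVP. Going from B3LYP-D3(BJ)/def2-SVP to B3LYP/6-31G(d)//B3LYP-D3(BJ)/def2-SVP, in electronic energy in the gas phase, raises the barrier, counted from the separated molecules, by 4.9 kcal/mol.

Beyond the saddle point lies the product. The path ends with a reaction energy of -9.5 kcal/mol at ωB97M-V/def2-TZVP//B3LYP-D3(BJ)/def2-SVP in the gas phase, in electronic energy, between the minima at the two ends of the path. The geometry's own level has a reaction energy of -2.6 kcal/mol at B3LYP-D3(BJ)/def2-SVP in the gas phase, in electronic energy, between the minima at the two ends of the path. The separated molecules show a reaction energy of -14.9 kcal/mol at ωB97M-V/def2-TZVP//B3LYP-D3(BJ)/def2-SVP in the gas phase, in electronic energy, between the separate, relaxed molecules of the two sides. The blind forecast of -15.0 kcal/mol for the reaction energy in electronic energy between the separate, relaxed molecules of the two sides at ωB97M-V/def2-TZVP//B3LYP-D3(BJ)/def2-SVP in the gas phase was 0.1 kcal/mol too low, which counts as a hit.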